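`[H]/[N:2]=[C:6]1/CO[C@H:7](C)[O:1]1`

A methyl group and one hydrogen sit on C7, one hydrogen sits on N2, and a methylene group stands next to C6 in the step `[H]/[N:2]=[C:6]1/CO[C@H:7](C)[O:1]1>>C[C@H:7]1OC[C:6](=[O:1])[NH:2]1`. The class of this step gathers steps that start from one molecule, drawn from two public data sets and recomputed at one level, in each of which, as here, a carbon-nitrogen bond forms, a carbon-oxygen bond breaks, a carbon-oxygen single bond becomes a double bond and a carbon-nitrogen double bond becomes a single bond. For the class it counts which bonds change and which of them share an atom, nothing else in the molecule; no member has more than 9 non-hydrogen atoms.

What is the reactant? It is a five-membered ring of C6, O1, C7, a second oxygen and the methylene carbon. C7 lies between the two ring oxygens and is a stereocentre as drawn. N2 stands outside the ring, double-bonded to C6. C6 bears no hydrogen: its three neighbours are O1, the methylene carbon and N2. The four reacting atoms run in one chain: N2, C6, O1, C7.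

Which bonds change? C7-N2 forms and C7-O1 breaks. C6-O1 rises to a double bond and C6-N2 drops to a single bond. At the saddle point the reacting atoms form a ring of four atoms.

What is new in the product? Its five-membered ring holds N2 where the reactant's ring held O1. O1 now stands outside the ring as the carbonyl oxygen on C6, and with N2 that carbonyl makes an amide group. N2 is a ring atom between C6 and C7, bearing one hydrogen, and C7 now bears N2 and one ring oxygen.

B3LYP-D3(BJ)/def2-SVP for energies, geometries and harmonic frequencies alike, an ideal gas at 298.15 K and 1 atm; in this class one molecule passes through the saddle point, and barriers count from the minimum at the reactant end of the path. Zero-point energy, thermal enthalpy and entropy all change on the way up; the first two changes, and minus the temperature times the third, make the electronic barrier a free energy of activation. This step's barrier goes from 57.3 kcal/mol in electronic energy to 54.2 kcal/mol in free energy: by -3.1 kcal/mol. One molecule keeps its translation and nearly all its rotation: the entropy term alone comes to -0.8 kcal/mol. In the 46 steps counted for this class the median correction is -1.9 kcal/mol, four in five from -3.6 kcal/mol to -0.4 kcal/mol; this step's correction lies inside that range. On a further step of the class take 1.9 kcal/mol off the electronic barrier and keep a margin of 1.7 kcal/mol: that held in at least four of five counted steps. 57.3 kcal/mol less 1.9 kcal/mol leaves 55.4 kcal/mol; computed: 54.2 kcal/mol; the gap, 1.2 kcal/mol, lies inside the margin.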